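`FC(F)(F)[C:4]1=[C:6](C(F)(F)F)[C@@:2]2(c3ccco3)O[C@@H:7]1[CH:8]=[CH:5]2`

The question is which quantity changes along with the barrier when one group is varied on an oxygen-bridged bicycle that splits into a furan ring and a two-carbon fragment.

The position that varies is C2, and five groups are tried there: 2-furyl, (methoxycarbonyl)methyl, 1,3-dioxolan-2-yl, 4-bromophenyl and 3-chlorophenyl. All five members share one step and one set of atom labels. For the 2-furyl member the step is `FC(F)(F)[C:4]1=[C:6](C(F)(F)F)[C@@:2]2(c3ccco3)O[C@@H:7]1[CH:8]=[CH:5]2>>FC(F)(F)[c:4]1[c:6](C(F)(F)F)[c:2](-c2ccco2)o[cH:7]1.[CH:5]#[CH:8]`. Its reactant, `FC(F)(F)[C:4]1=[C:6](C(F)(F)F)[C@:2]2(c3ccco3)[CH:5]=[CH:8][C@H:7]1O2`, has C2 and C7 as bridgeheads, linked by the ring oxygen, by the pair C6 and C4, and by the pair C5 and C8. C6 and C4 each bear a trifluoromethyl group, and C5 and C8 each bear a hydrogen.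

C2-C5 breaks and C7-C8 breaks. Nothing new is joined. C2-C6 and C4-C7 gain double-bond character, C5-C8 rises to a triple bond, and C6-C4 drops to a single bond. What stays behind is the five-membered furan ring of `FC(F)(F)[c:4]1[cH:7]o[c:2](-c2ccco2)[c:6]1C(F)(F)F`, which holds C2, C6, C4, C7 and the oxygen, while C5 and C8 leave as `C#C`.

The varied group thus sits directly on one end of a breaking bond, C2-C5. C7 and C8 each carry one hydrogen. The members fall into two groups by the atom joined to C2. Three join it to a carbon of an unsaturated ring: 2-furyl, 4-bromophenyl in `FC(F)(F)C1=C(C(F)(F)F)[C@@]2(c3ccc(Br)cc3)C=C[C@@H]1O2` and 3-chlorophenyl in `FC(F)(F)C1=C(C(F)(F)F)[C@]2(c3cccc(Cl)c3)C=C[C@H]1O2`. Two join it to a saturated carbon: (methoxycarbonyl)methyl in `COC(=O)C[C@@]12C=C[C@@H](O1)C(C(F)(F)F)=C2C(F)(F)F` through a methylene end, and 1,3-dioxolan-2-yl in `FC(F)(F)C1=C(C(F)(F)F)[C@]2(C3OCCO3)C=C[C@H]1O2` through a ring carbon between two oxygens.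

How high is each barrier, and does the reaction energy or a distance at the transition state go with it?

For the energies, what follows is electronic energy at ωB97M-V/def2-TZVP on geometries from B3LYP-D3(BJ)/def2-SVP in the gas phase wherever nothing else is named, with each barrier counted from the reactant at its lowest located minimum. Two of the groups on an unsaturated ring stand together: the barrier in electronic energy above the reactant at its lowest located minimum at ωB97M-V/def2-TZVP//B3LYP-D3(BJ)/def2-SVP in the gas phase for the 4-bromophenyl member, 39.7 kcal/mol, and that for the 3-chlorophenyl member, 39.7 kcal/mol, are about the same. The third of them pairs with a group on a saturated carbon: the barrier in electronic energy above the reactant at its lowest located minimum at ωB97M-V/def2-TZVP//B3LYP-D3(BJ)/def2-SVP in the gas phase for the 2-furyl member, 39.9 kcal/mol, and that for the (methoxycarbonyl)methyl member, 40.9 kcal/mol, are about the same. The fifth member comes in with a 41.9 kcal/mol barrier in electronic energy above the reactant at its lowest located minimum at ωB97M-V/def2-TZVP//B3LYP-D3(BJ)/def2-SVP in the gas phase for the 1,3-dioxolan-2-yl member. The five values cover a range of 2.2 kcal/mol between the lowest and the highest value of the barrier in electronic energy above the reactant at its lowest located minimum at ωB97M-V/def2-TZVP//B3LYP-D3(BJ)/def2-SVP in the gas phase in the series. With the energies from the geometry optimisation, they cover a range of 3.4 kcal/mol between the lowest and the highest value of the barrier in electronic energy above the reactant at its lowest located minimum at B3LYP-D3(BJ)/def2-SVP in the gas phase in the series.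

Take the step as a whole: in rising order of the reaction energy in electronic energy between the separate, relaxed molecules of the two sides at ωB97M-V/def2-TZVP//B3LYP-D3(BJ)/def2-SVP in the gas phase: the 2-furyl member, 14.0 kcal/mol, and the 4-bromophenyl member, 14.4 kcal/mol, and the 3-chlorophenyl member, 14.5 kcal/mol, about the same; the (methoxycarbonyl)methyl member, 15.6 kcal/mol; the 1,3-dioxolan-2-yl member, 17.6 kcal/mol. Does the reaction energy go along with the barrier here?

Among the five members, in every pair that differs in both, the lower barrier in electronic energy above the reactant at its lowest located minimum at ωB97M-V/def2-TZVP//B3LYP-D3(BJ)/def2-SVP in the gas phase goes with the lower reaction energy between the separate, relaxed molecules of the two sides.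

The transition state comes next. For the progress of the two breaking bonds, by bond order is meant the Wiberg bond order in the IAO basis, at B3LYP-D3(BJ)/def2-SVP. As for its place on the path, the transition state is central in all five members. The two breaking bonds have made 59% of their change in bond order on average at the transition state of the 2-furyl member, and the two breaking bonds have made 60% of their change in bond order on average at the transition state of the 1,3-dioxolan-2-yl member.

The distance between the two hydrogen-bearing carbons is the one to take up now: in rising order of the length of C7-C8 at the transition state: the 2-furyl member, 2.02 Å; the 3-chlorophenyl member, 2.06 Å, and the 4-bromophenyl member, 2.06 Å, about the same; the (methoxycarbonyl)methyl member, 2.13 Å, and the 1,3-dioxolan-2-yl member, 2.14 Å, about the same. Does the C7-C8 distance at the transition state go along with the barrier here?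

Among the five members, in every pair that differs in both, the lower barrier in electronic energy above the reactant at its lowest located minimum at ωB97M-V/def2-TZVP//B3LYP-D3(BJ)/def2-SVP in the gas phase goes with the shorter C7-C8 distance at the transition state.

C2 bears the varied group, and C2-C5 is the other distance to look at. The three groups joined through an unsaturated ring give C2-C5 measuring 2.23 Å at the transition state of the 2-furyl member, C2-C5 measuring 2.20 Å at the transition state of the 4-bromophenyl member and C2-C5 measuring 2.19 Å at the transition state of the 3-chlorophenyl member. The two groups joined through a saturated carbon give C2-C5 measuring 2.15 Å at the transition state of the (methoxycarbonyl)methyl member and C2-C5 measuring 2.14 Å at the transition state of the 1,3-dioxolan-2-yl member. Does the C2-C5 distance at the transition state go along with the barrier here?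

Among the five members, in every pair that differs in both, the lower barrier in electronic energy above the reactant at its lowest located minimum at ωB97M-V/def2-TZVP//B3LYP-D3(BJ)/def2-SVP in the gas phase goes with the longer C2-C5 distance at the transition state.

What remains is how evenly the two breaking bonds change. At the transition state of the (methoxycarbonyl)methyl member, C2-C5 and C7-C8 are about equally far along, and C2-C5 and C7-C8 are about equally far along at the transition state of the 1,3-dioxolan-2-yl member. Those two members have a synchronicity of 0.99 at the transition state of the (methoxycarbonyl)methyl member and a synchronicity of 0.99 at the transition state of the 1,3-dioxolan-2-yl member. The three groups joined through an unsaturated ring have a synchronicity of 0.89 at the transition state of the 2-furyl member, a synchronicity of 0.94 at the transition state of the 4-bromophenyl member and a synchronicity of 0.94 at the transition state of the 3-chlorophenyl member.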